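`CO/[CH:2]=[CH:7]\[O:3][CH2:5][C:9]#[CH:4]>>CO[C@H:2]([CH:4]=[C:9]=[CH2:5])[CH:7]=[O:3]`

`c1ccc(/[CH:2]=[CH:7]\[O:3][CH2:5][C:9]#[CH:4])cc1>>c1ccc([C@@H:2]([CH:4]=[C:9]=[CH2:5])[CH:7]=[O:3])cc1`

Each of the two reactions drawn here, read from left to right, is a propargyl Claisen-type [3,3]-sigmatropic rearrangement to an allene.

What stays the same in the methoxy member and the phenyl member is the whole working part of the molecule. O3 is an ether oxygen with two arms: on one side the alkene carbon C7, double-bonded to C2; on the other the methylene carbon C5, which leads to the triple bond between C9 and the terminal carbon C4. Read along the chain from C2 through C7, O3, C5 and C9 to C4, that makes six atoms, and the two ends of the chain are the carbons that join. In both reactions C2-C4 forms and O3-C5 breaks. Along the chain, C7-O3 rises to a double bond, C2-C7 drops to a single bond, C5-C9 rises to a double bond, and C9-C4 drops to a double bond. The one change is the group on C2, an atom that gains a bond: the methoxy member has a methoxy group there, joined through its oxygen, and the phenyl member has a phenyl ring, joined through a ring carbon. Each product has C2 as a saturated carbon bearing its group, one hydrogen, an aldehyde at C7 and an allene running C4, C9, C5, with the methylene end at C5.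

A gap is called only where it is larger than 1.0 kcal/mol; no structure is optimised anew for either level: the geometries are those of B3LYP-D3(BJ)/def2-SVP; for either member a barrier is the height above the reactant at its lowest located minimum; the kind of energy and the medium stay the same throughout: electronic energy, in the gas phase.

At B3LYP/def2-SVP one finds a barrier of 28.1 kcal/mol for the methoxy member and of 32.2 kcal/mol for the phenyl member; the gap is 4.1 kcal/mol, and the lower barrier is the methoxy member's.

For the methoxy member the barrier at B3LYP-D3(BJ)/def2-SVP is 25.2 kcal/mol, for the phenyl member it is 27.5 kcal/mol; the gap is 2.3 kcal/mol, and the lower barrier is the methoxy member's.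

With the change of level the methoxy member's barrier moves by -2.9 kcal/mol and the phenyl member's by -4.7 kcal/mol; the gap between the two, counted as the phenyl member's barrier less the methoxy member's, changes from +4.1 kcal/mol to +2.3 kcal/mol, by 1.8 kcal/mol.

With 80 pairs of 55 reactions of this class counted, a gap moves by 0.6 kcal/mol in the median where a barrier moves by 2.8 kcal/mol (sizes alone), and by 0.9 kcal/mol or less in eight pairs of ten; where the gap is called at B3LYP/def2-SVP, in 66 pairs, the order holds at B3LYP-D3(BJ)/def2-SVP in 60, turns in none and is too close to call in 6; this pair is among those counted.

With a further pair of the class in view, carry the gap over from B3LYP/def2-SVP to B3LYP-D3(BJ)/def2-SVP unchanged and allow 0.9 kcal/mol, which covers eight cases of ten; the barriers themselves move at least twice as far: 2.8 kcal/mol in the median against 0.6 kcal/mol; none of these numbers says how accurate either level is.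

For this pair the gap's move is 1.8 kcal/mol: beyond the 0.9 kcal/mol that covers eight cases of ten; the order of the two holds, with the methoxy member the lower at B3LYP/def2-SVP as at B3LYP-D3(BJ)/def2-SVP.

How often such an estimate holds was counted on some computed cases of the class; for further cases it may hold less often.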